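What is the barrier of the step drawn below, and how does the number quoted for it depend on the level of theory?

The bonds to be made and broken are read off the reaction `CO[C:9]([O:4][CH2:5][C:7](c1cc(F)cc(F)c1)=[CH2:3])=[S:2]>>CO[C:9](=[O:4])[S:2][CH2:3][C:7](c1cc(F)cc(F)c1)=[CH2:5]`: S2-C3 forms and O4-C5 breaks. In the reactant, C9 carries a methoxy group, a double bond to S2 and a single bond to O4. O4 is joined to the methylene carbon C5, C5 to C7, and C7 bears the ring with its two fluorine atoms and a double bond to the methylene end C3. S2 and C3 are the two ends of a chain of six atoms: S2, C9, O4, C5, C7, C3. Along that chain the drawn order of other bonds changes: C9-O4 rises to a double bond, S2-C9 drops to a single bond, C5-C7 rises to a double bond, and C7-C3 drops to a single bond.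

The step drawn here, read from left to right, is a concerted [3,3] rearrangement of an O-allylic thiono compound to the S-allylic thiolo compound.

At the saddle point the reacting atoms form a ring of six atoms, in the chair shape. How high is that saddle point, and which numbers can be quoted for it?

For the answer, the level is ωB97M-V/def2-TZVP//B3LYP-D3(BJ)/def2-SVP in the gas phase and the energies are given in electronic energy, unless something else is named; a barrier is counted from the reactant at its lowest located minimum. The step has a 31.4 kcal/mol barrier in electronic energy above the reactant at its lowest located minimum at ωB97M-V/def2-TZVP//B3LYP-D3(BJ)/def2-SVP in the gas phase.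

Do the same geometries give the same number at other levels? On the geometries optimised at B3LYP-D3(BJ)/def2-SVP, the saddle point's and those of the minima on both sides, the barrier in electronic energy above the reactant at its lowest located minimum in the gas phase comes to 26.4 kcal/mol at B3LYP-D3(BJ)/def2-SVP, 32.7 kcal/mol at M06-2X/def2-TZVP, 32.8 kcal/mol at ωB97X-D/def2-SVP, 31.4 kcal/mol at ωB97X-D/def2-TZVP and 31.4 kcal/mol at ωB97M-V/def2-TZVP.

Three of them can be set against the level on which the geometries were optimised. For the first, in electronic energy in the gas phase, the change from B3LYP-D3(BJ)/def2-SVP to M06-2X/def2-TZVP//B3LYP-D3(BJ)/def2-SVP raises the barrier, counted from the reactant at its lowest located minimum, by 6.3 kcal/mol. For the second, in electronic energy in the gas phase, the change from B3LYP-D3(BJ)/def2-SVP to ωB97X-D/def2-SVP//B3LYP-D3(BJ)/def2-SVP raises the barrier, counted from the reactant at its lowest located minimum, by 6.4 kcal/mol. For the third, in electronic energy in the gas phase, the change from B3LYP-D3(BJ)/def2-SVP to ωB97X-D/def2-TZVP//B3LYP-D3(BJ)/def2-SVP raises the barrier, counted from the reactant at its lowest located minimum, by 5.0 kcal/mol.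

That leaves the other end of the path, `[CH2:5]=[C:7]([CH2:3][S:2][C:9](=[O:4])OC)c1cc(F)cc(F)c1`, where S2 sits on C3 and where C9-O4 and C5-C7 are the double bonds. The step comes with a -10.9 kcal/mol reaction energy in electronic energy between the minima at the two ends of the path at ωB97M-V/def2-TZVP//B3LYP-D3(BJ)/def2-SVP in the gas phase. It also carries a -10.3 kcal/mol reaction energy in electronic energy between the minima at the two ends of the path at B3LYP-D3(BJ)/def2-SVP in the gas phase.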